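Put yourself in the seat of somebody who sees only two drawn molecules and a ring to be closed. On first seeing them, the forecaster thought that both new bonds would form in the same step. Before we follow that reasoning, let me fix the names: partner A is `N#C[C:8]#[N+:9][O-:7]`, which bears O7, C8 and N9, and partner B is `C[C:2](C)=[CH:1]C#N`, which bears C1 and C2. The product is `C[C:2]1(C)[O:7][N:9]=[C:8](C#N)[C@@H:1]1C#N`. In it, C8-C1 is a new bond and O7-C2 is a new bond, so a ring of five atoms closes.

How did the reasoning go on? The forecaster reasoned that the cyano group on the dipole should make its carbon end keen to accept electrons. It thought that the alkene carbon without methyl groups would be the open and electron-giving end. The carbon-carbon contact was expected to be rather tight at the saddle point. The oxygen would have to reach a carbon that carries two methyl groups, and the forecaster argued that this contact should remain clearly stretched.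

And the barrier? The forecaster reasoned that the dipole's cyano group would pull its empty orbital down and that the methyl groups would push the alkene's filled orbital up. It expected these two effects to ease the reaction. Against them the forecaster assumed that the methyl groups would get in the oxygen's way and that the alkene's own cyano group would take some density out. From this weighing it guessed a value counted from the complex of the reactants.

Where on the path should the saddle point sit? The forecaster argued that a strong release of energy should go with two new single bonds paid for by pi bonds. It concluded that the saddle point would come while both contacts are still stretched.

Now to the calculation, and geometry comes before energy. In the optimised saddle point the reacting atoms form a ring of five atoms, and you find C8-C1 at 2.23 Å at the transition state. On this carbon-carbon distance, the forecast of 2.18 Å for C8-C1 came out 0.05 Å too short, which counts as a hit. What about the oxygen end? The same structure has O7-C2 at 2.30 Å. The forecast of 2.45 Å for O7-C2 came out 0.15 Å too long, which counts as a hit. For scale, the finished ring shows C8-C1 at 1.52 Å at the product end of the path and O7-C2 at 1.48 Å.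

Distances are one yardstick; bond orders are another, and they need a word of definition: by bond order is meant the Wiberg bond order in the IAO basis, by charge the IAO charge, at B3LYP-D3(BJ)/def2-SVP. Computed in this way, C8-C1 has covered 29% of the way to its product bond order at the transition state, and O7-C2 has covered 24% of the way to its product bond order. You can also take the pair as a whole: on average the two forming bonds stand at 27% of their change in bond order. As to the place of the saddle point on the path, the blind forecast that the transition state would be early holds: the transition state is early.

Which way does charge flow between the two molecules? In the calculation, partner A has taken up 0.09 e of charge at the transition state. The frontier orbitals can be set beside that: the gap from the HOMO of partner B to the LUMO of partner A at B3LYP-D3(BJ)/def2-SVP, 5.0 eV, is smaller than the gap from the HOMO of partner A to the LUMO of partner B at B3LYP-D3(BJ)/def2-SVP, 7.2 eV.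

Now the energies, and you need the convention at this point: barriers are counted from the complex of the two partners; unless something else is named they are given in electronic energy, in the gas phase, at ωB97M-V/def2-TZVP//B3LYP-D3(BJ)/def2-SVP. Let us begin with what bending the molecules costs. Here the electronic distortion energy of partner B at B3LYP-D3(BJ)/def2-SVP in the gas phase, 6.1 kcal/mol, is smaller than that of partner A, 21.2 kcal/mol. Set against those costs is an electronic interaction energy of -15.4 kcal/mol between the two distorted partners at the transition state at B3LYP-D3(BJ)/def2-SVP in the gas phase. The ring closure itself comes with a -41.4 kcal/mol reaction energy in electronic energy between the minima at the two ends of the path at ωB97M-V/def2-TZVP//B3LYP-D3(BJ)/def2-SVP in the gas phase.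

How high, then, is the climb? The calculation gives a barrier in electronic energy above the complex of the two partners at ωB97M-V/def2-TZVP//B3LYP-D3(BJ)/def2-SVP in the gas phase that comes to 19.2 kcal/mol. For this height, the blind forecast of 13.0 kcal/mol for the barrier in electronic energy above the complex of the two partners at ωB97M-V/def2-TZVP//B3LYP-D3(BJ)/def2-SVP in the gas phase came out 6.2 kcal/mol too low.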